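For the step `N#CCC[CH2:2][C:1](=O)[CH:5]=[N+:9]=[N-:8]>>N#CCC[CH2:2][CH:5]=[C:1]=O.[N:9]#[N:8]`, which bonds change, and between which labelled atoms, and what does each reacting atom bear at the end?

The carbonyl carbon C1 carries the oxygen and has two carbon neighbours: the methylene carbon C2 on one side and the diazo carbon C5 on the other. C5 carries one hydrogen and is drawn with a double bond to N9. N9 bears the formal positive charge, and the terminal nitrogen N8 bears the formal negative charge. C2 belongs to a saturated open chain: two further methylene groups link it to the cyano group. The reactant `N#CCCCC(=O)C=[N+]=[N-]` is therefore a diazo ketone with no ring, and one molecule of it stands on the left of the arrow.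

The step drawn here, read from left to right, is a Wolff rearrangement.

The right side holds two molecules, `N#CCC[CH2:2][CH:5]=[C:1]=O` and `[N:9]#[N:8]`, and five bonds appear in the account of the step. On the nitrogen side, C5-N9 breaks, and N9 and N8 depart as one molecule of dinitrogen. N9-N8, drawn as a double bond on the left, rises to a triple bond. On the carbon side, C2-C1 breaks and C2-C5 forms as a new bond, so the methylene carbon C2 exchanges its neighbour C1 for C5 and takes its chain with it. C1-C5, drawn as a single bond on the left, rises to a double bond in the same step.

The organic product is a ketene: C5 now bears its hydrogen, C2 and a double bond to C1, while C1 bears two double bonds, one to C5 and one to the oxygen. The carbon-oxygen bond, the cyano group and the two further methylene groups stand outside the list of bonds that change.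

B3LYP-D3(BJ)/def2-SVP for energies, geometries and harmonic frequencies alike, an ideal gas at 298.15 K and 1 atm; in this class one molecule passes through the saddle point, and barriers count from the reactant at its lowest located minimum. From electronic to Gibbs free energy a barrier adds three changes: zero-point energy, thermal enthalpy, and entropy times minus the temperature. In electronic energy 46.5 kcal/mol, in free energy 41.1 kcal/mol: this reaction's correction comes to -5.4 kcal/mol. One molecule keeps its translation and nearly all its rotation: the entropy term alone comes to -2.3 kcal/mol. 104 reactions counted for the class: a median correction of -4.9 kcal/mol, four in five between -5.6 kcal/mol and -3.6 kcal/mol; here it lies inside that range. For a further reaction of the class: its electronic barrier less 4.9 kcal/mol, margin 1.3 kcal/mol: enough in at least four of five counted reactions. Here: 41.6 kcal/mol with the median correction, 41.1 kcal/mol by the calculation: 0.5 kcal/mol apart, inside the margin. On the same geometries the more reliable ωB97M-V/def2-TZVP gives this step an electronic barrier of 36.4 kcal/mol.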